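`C[C:1](C)([S@@+:3](c1ccc(C#N)cc1)[CH2-:5])[CH3:8]>>N#Cc1ccc([S:3][CH3:5])cc1.C[C:1](C)=[CH2:8]`

`C[C:1](C)([S@@+:3](c1ccc(Cl)cc1)[CH2-:5])[CH3:8]>>Clc1ccc([S:3][CH3:5])cc1.C[C:1](C)=[CH2:8]`

Taken from left to right as drawn, each of the two reactions is an alpha',beta elimination of a free sulfonium ylide over five centres, the ylide carbon taking the beta hydrogen, giving an alkene and a sulfide.

One group separates the two structures: the para substituent on the aryl ring bonded to S3 is a cyano group in the 4-cyanophenyl member and a chlorine atom in the 4-chlorophenyl member. On the left-hand side of each reaction stands one molecule, the ylide. Its S3 carries a positive formal charge and is bonded to the aryl ring, to the methylene carbon C5 with its negative formal charge, and to C1 of a tert-butyl group. C8 is a methyl carbon of that tert-butyl group and bears H8. On the right-hand side stand two molecules: the sulfide, with C5 now a methyl group on S3, and the alkene, with C1 and C8 as its double-bond carbons. The right-hand side has a new H8-C5 bond. The H8-C8 and C1-S3 bonds are gone, and C8-C1 rises to a double bond. In both members and on both sides, the changed group stands at the opposite end of the ring from S3, separated from S3 by the whole ring and from C1, H8, C5 and C8 by S3 as well.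

The four numbers rest on the structures optimised at B3LYP-D3(BJ)/def2-SVP; the four reaction energies are electronic energies, computed for the gas phase; either member's reaction energy is a difference between the separate, relaxed molecules of the two sides: right-hand side less left-hand side; a difference of 1.0 kcal/mol or less is too close to call; above that, the lower reaction energy is the more negative or less positive one.

At B3LYP-D3(BJ)/def2-SVP, -34.2 kcal/mol is computed as the reaction energy of the 4-cyanophenyl member, -32.9 kcal/mol as that of the 4-chlorophenyl member; the difference comes to 1.3 kcal/mol, and the lower value belongs to the 4-cyanophenyl member.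

At ωB97M-V/def2-TZVP the 4-cyanophenyl member shows a reaction energy of -31.2 kcal/mol, the 4-chlorophenyl member one of -30.0 kcal/mol; the difference comes to 1.2 kcal/mol, and the lower value belongs to the 4-cyanophenyl member.

On paper, the 4-chlorophenyl member's reaction forwards and the 4-cyanophenyl member's backwards add up to an exchange, whose energy is the 4-chlorophenyl member's reaction energy less the 4-cyanophenyl member's.

From B3LYP-D3(BJ)/def2-SVP to ωB97M-V/def2-TZVP, +3.0 kcal/mol is the shift of the 4-cyanophenyl member's reaction energy and +2.9 kcal/mol that of the 4-chlorophenyl member's: the difference goes from +1.3 kcal/mol to +1.2 kcal/mol, a change of 0.1 kcal/mol.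

For 45 counted pairs from 38 reactions of the class, a reaction energy shifts by 1.8 kcal/mol in the median, a difference by 0.7 kcal/mol (sizes only); eight in ten differences change by 1.7 kcal/mol at most; a lower member is named at B3LYP-D3(BJ)/def2-SVP in 33 pairs; at ωB97M-V/def2-TZVP that member stays lower in 26, gives way in 1, and the call is too close in 6; this pair was itself counted for the class.

Given a further pair from this class, estimate the difference at ωB97M-V/def2-TZVP by the one at B3LYP-D3(BJ)/def2-SVP; eight times out of ten the two lie within 1.7 kcal/mol; in 26 of the 33 ranked pairs the lower member stays the same; single reaction energies are shifted at least twice as much, 1.8 kcal/mol against 0.7 kcal/mol in the median; the accuracy of either level is not what these counts test.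

Carried over unchanged, this pair's difference would be off by 0.1 kcal/mol, within the 1.7 kcal/mol allowed; and the 4-cyanophenyl member keeps the lower reaction energy from B3LYP-D3(BJ)/def2-SVP to ωB97M-V/def2-TZVP.

How often such an estimate holds was counted on some computed cases of the class; for further cases it may hold less often.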